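How far apart do two kinds of calculation on one set of geometries put the barrier of the step `CCC[C:8](=[CH2:4])[C:1](C(=O)OC)=[N+:5]=[N-:9]>>CCC[C:8]1=[C:1](C(=O)OC)[N:5]=[N:9][CH2:4]1`, how does this step stand among its class, and what is to be allowed for on a next step of that class?

On C1 of `CCC[C:8](=[CH2:4])[C:1](C(=O)OC)=[N+:5]=[N-:9]` sit the methyl ester group and the diazo unit, N5 and N9; on the neighbouring C8 sit a propyl group and the methylene end C4. The step drawn here, read from left to right, is a 1,5-electrocyclisation of a vinyldiazo compound to a 3H-pyrazole.

The reactant is an open chain with no ring. C4 is joined to C8 by a double bond, C8 is joined to C1 by a single bond, and C1 is joined to N5 by a double bond. As drawn, N5 carries a formal positive charge and the terminal atom N9 a formal negative charge, and the molecule as a whole is neutral. The atoms C4, C8, C1, N5 and N9 form an unbroken row, with C4 and N9 at its two ends. No hydrogen changes place in this step, and the ester and propyl groups stay attached as they are.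

The new bond joins the two ends of the row: C4-N9 forms. C4-C8 and C1-N5 drop to single bonds, and C8-C1 rises to a double bond. N5-N9 is drawn as a double bond on both sides of the arrow. The product `CCC[C:8]1=[C:1](C(=O)OC)[N:5]=[N:9][CH2:4]1` has a new ring of five atoms, C8, C1, N5, N9 and C4, and bears no formal charges. C4 is now a ring methylene bonded to both C8 and N9, C8 bears the propyl group, and C1 bears the ester group.

Geometries from B3LYP-D3(BJ)/def2-SVP; on them electronic energies in the gas phase, barriers from the reactant at its lowest located minimum. From B3LYP-D3(BJ)/def2-SVP to B3LYP-D3(BJ)/def2-TZVP this step's barrier goes from 26.3 kcal/mol to 26.6 kcal/mol: by +0.3 kcal/mol. Eight of ten of the 54 steps of its class computed alike show a move between -0.8 kcal/mol and +0.2 kcal/mol, with a median of 0.0 kcal/mol: this step lies over the upper end of that span. The class's median move, 0.0 kcal/mol, is small: what counts on a next step of this class computed alike is the allowance: the barrier at B3LYP-D3(BJ)/def2-SVP with the median added came within 0.8 kcal/mol of the barrier at B3LYP-D3(BJ)/def2-TZVP in eight of ten or more of these steps. Held against this step: the sum, 26.3 kcal/mol, lies 0.3 kcal/mol from the barrier at B3LYP-D3(BJ)/def2-TZVP, 26.6 kcal/mol: inside the allowance.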